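Start at the reactant end of the path, before any bond has started to change, with the whole step drawn out: `COc1ccccc1[C@@H:2]1[CH2:8][C:4](=O)[O:6]1>>COc1ccccc1[CH:2]=[CH2:8].O=[C:4]=[O:6]`. As drawn, from left to right, this step is a loss of carbon dioxide from a beta-lactone ([2+2] cycloreversion to an alkene).

The starting material, `COc1ccccc1[C@@H:2]1[CH2:8][C:4](=O)[O:6]1`, is the beta-lactone, and the job is to read it atom by atom. Its ring has four members. Going round, C2 is joined to C8, C8 to C4, C4 to O6, and O6 back to C2. C4 is the carbonyl carbon: it holds its carbonyl oxygen by a double bond and has single bonds to C8 and O6, so the ester group lies inside the ring. O6 is the ring oxygen, and it links that carbonyl carbon to C2.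

Now the groups on those atoms. C8 is a plain methylene with two hydrogens, and it carries nothing else. C2 is the busy corner of the ring: it bears one hydrogen and an aryl group, and with C8 and O6 as its other two partners it is a stereocentre. The aryl group is a benzene ring joined directly to C2. The ring carbon next to that point of attachment carries a methoxy group, which puts the methoxy group ortho to C2. So the oxygen on C2, the aryl group and the hydrogen all meet at one carbon, while the carbonyl group sits at the far corner of the ring.

At the other end of the path stand two molecules. One is the alkene `COc1ccccc1[CH:2]=[CH2:8]`, and the other is carbon dioxide, `O=[C:4]=[O:6]`. Getting there takes two bond breaks: C8-C4 breaks and C2-O6 breaks. These two bonds share no atom, so the ring comes apart into two two-atom pieces. The two remaining ring bonds stay in place and change character. C8-C2 rises to a double bond, which gives the vinyl group on the benzene ring. O6-C4 rises to a double bond, which puts C4 at the centre of carbon dioxide with its carbonyl oxygen on the other side. C2 now carries just one hydrogen, the aryl group and C8, so the stereocentre is gone. The methoxy group and the benzene ring are drawn the same on both sides of the arrow.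

At B3LYP-D3(BJ)/def2-SVP in the gas phase: electronic energies, counted from the minimum at the reactant end of the path; a bond's progress is the share made of its change in Wiberg bond order between the path's two ends. The step has a barrier of 31.1 kcal/mol and a reaction energy of -14.7 kcal/mol. The saddle point has C8-C4 at 1.70 Å (bond order 0.66) and C2-O6 at 2.27 Å (bond order 0.15). The 142 steps of its class, computed alike, have a median of 59% for how far the two breaking bonds have come at the saddle point, and eight of ten lie between 57% and 60%; here it is 57% on the mean: this step lies at the lower edge of that span. These steps split at their median reaction energy, -14.7 kcal/mol: the more downhill half has its saddle points at a median of 59%, the other half at 59%: in this class the two halves do not part clearly; this step is of the more downhill half. Its class beside two others computed alike, in the order of their median reaction energies; each gives that median and the median of how far the bonds have come at the saddle points: 120 steps of the kind a 1,3-dipolar cycloaddition of an azomethine imine to an alkene: -37.5 kcal/mol, 31%; this step's own class, 142 steps: -14.7 kcal/mol, 59%; 632 steps of the kind an electrocyclic ring opening of a cyclobutenone to a vinylketene: -1.5 kcal/mol, 59%. Of every 100 steps of this step's class 0 have the bond in C8-C4's place further along at the saddle point, 98 the one in C2-O6's place, and in 2 the two are level or no call can be made; in this step C2-O6 is the further along. On the same geometries the more reliable ωB97M-V/def2-TZVP gives this step a barrier of 38.3 kcal/mol.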